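Student: How high is the barrier of this step, when one saddle point can carry several numbers?

Tutor: Start with the drawing, because the structures come before any number. Here is the step: `C[C:2](=[O:4])[C@H:5](C(F)(F)F)[SiH3:3]>>C/[C:2]([O:4][SiH3:3])=[CH:5]/C(F)(F)F`. On the left, C5 carries the silyl group, a trifluoromethyl group and one hydrogen. Its neighbour C2 carries a methyl group and the carbonyl oxygen O4. On the right, silicon sits on O4, while C2 and C5 share a double bond. As drawn, from left to right, this step is a 1,3-shift of a silyl group from carbon to oxygen. The Si3-O4 bond forms and the Si3-C5 bond breaks. C5-C2 rises to a double bond, and C2-O4 drops to a single bond.

The forecaster pictured silicon as briefly five-coordinate during its move. The trifluoromethyl group should ease the step by taking up the negative character expected on C5. The methyl group on C2 should make O4 a slightly better partner for silicon. The forecaster reasoned that a silicon-oxygen bond would be stronger than a silicon-carbon bond. It argued that this gap would outweigh trading a carbonyl double bond for a carbon-carbon double bond. The oxygen lone pair should also help the new double bond, and the whole step should run clearly downhill.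

Now for the height of the saddle point. Barriers are counted from the reactant at its lowest located minimum; unless something else is named they are given in electronic energy, in the gas phase, at ωB97M-V/def2-TZVP//B3LYP-D3(BJ)/def2-SVP. The calculation arrives at a 28.6 kcal/mol barrier in electronic energy above the reactant at its lowest located minimum at ωB97M-V/def2-TZVP//B3LYP-D3(BJ)/def2-SVP in the gas phase. The blind forecast of 27.0 kcal/mol for the barrier in electronic energy above the reactant at its lowest located minimum at ωB97M-V/def2-TZVP//B3LYP-D3(BJ)/def2-SVP in the gas phase came out 1.6 kcal/mol too low, which counts as a hit.

The path has a starting point of its own, and counting from there yields a 27.8 kcal/mol barrier in electronic energy above the minimum at the reactant end of the path at ωB97M-V/def2-TZVP//B3LYP-D3(BJ)/def2-SVP in the gas phase.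

Next, keep the structures and change the method. The level that supplied the geometries gives a 31.8 kcal/mol barrier in electronic energy above the reactant at its lowest located minimum at B3LYP-D3(BJ)/def2-SVP in the gas phase. Going from B3LYP-D3(BJ)/def2-SVP to ωB97X-D/def2-SVP//B3LYP-D3(BJ)/def2-SVP, in electronic energy in the gas phase, raises the barrier, counted from the reactant at its lowest located minimum, by 1.5 kcal/mol. With a second basis set, going from B3LYP-D3(BJ)/def2-SVP to ωB97X-D/6-311+G(d,p)//B3LYP-D3(BJ)/def2-SVP, in electronic energy in the gas phase, raises the barrier, counted from the reactant at its lowest located minimum, by 2.8 kcal/mol. With a third, going from B3LYP-D3(BJ)/def2-SVP to ωB97X-D/def2-TZVP//B3LYP-D3(BJ)/def2-SVP, in electronic energy in the gas phase, moves the barrier, counted from the reactant at its lowest located minimum, by 0.2 kcal/mol, which counts as about the same.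

Continuum solvent comes last. Going from the gas phase to a conductor-like polarizable continuum model of acetonitrile at B3LYP-D3(BJ)/def2-SVP, in electronic energy, moves the barrier, counted from the reactant at its lowest located minimum, by 0.4 kcal/mol, which counts as about the same. With the other model of that solvent, going from the gas phase to the SMD (solvation model based on density) continuum model of acetonitrile at B3LYP-D3(BJ)/def2-SVP, in electronic energy, lowers the barrier, counted from the reactant at its lowest located minimum, by 1.1 kcal/mol. The second solvent has its pair as well. Going from the gas phase to a conductor-like polarizable continuum model of toluene at B3LYP-D3(BJ)/def2-SVP, in electronic energy, moves the barrier, counted from the reactant at its lowest located minimum, by 0.2 kcal/mol, which counts as about the same. In the companion model, going from the gas phase to the SMD (solvation model based on density) continuum model of toluene at B3LYP-D3(BJ)/def2-SVP, in electronic energy, moves the barrier, counted from the reactant at its lowest located minimum, by 0.3 kcal/mol, which counts as about the same.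

Finally, look at where the step leads. The path ends with a reaction energy of -8.3 kcal/mol in electronic energy between the minima at the two ends of the path at ωB97M-V/def2-TZVP//B3LYP-D3(BJ)/def2-SVP in the gas phase. The geometry's own method gives a reaction energy of -6.3 kcal/mol in electronic energy between the minima at the two ends of the path at B3LYP-D3(BJ)/def2-SVP in the gas phase. The separate molecules show a reaction energy of -7.5 kcal/mol in electronic energy between the separate, relaxed molecules of the two sides at ωB97M-V/def2-TZVP//B3LYP-D3(BJ)/def2-SVP in the gas phase. The blind forecast of -15.0 kcal/mol for the reaction energy in electronic energy between the separate, relaxed molecules of the two sides at ωB97M-V/def2-TZVP//B3LYP-D3(BJ)/def2-SVP in the gas phase came out 7.5 kcal/mol too low.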